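Take the reaction as drawn, `COC(=O)c1ccc([C:9]2=[CH:1][CH2:8]O[CH2:5]2)cc1>>COC(=O)c1ccc(-[c:9]2[cH:1][cH:8]o[cH:5]2)cc1.[H][H]`: one bond has to be made, H8-H5, and two have to be broken, H8-C8 and C5-H5. Both hydrogens come off the ring of `COC(=O)c1ccc(C2=CCOC2)cc1`, and they leave as one molecule, `[H][H]`.

Start with the ring itself. It has five atoms: C9, C1, C8, the oxygen and C5. C9 carries the benzene ring, and C9 and C1 share the one double bond in the five-membered ring. C1 bears a single hydrogen. C8 and C5 are the two methylene carbons, each joined directly to the oxygen. Each of them gives up one hydrogen: C8 gives H8 and C5 gives H5. These two hydrogens start on different carbons with the oxygen between those carbons, and they end bonded to each other.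

Now go round the ring and do the bookkeeping. On the C8 side, C8-C1 rises to a double bond. On the C5 side, C9-C5 rises to a double bond. Between them, C1-C9 drops to a single bond. The ring ends up with two double bonds where it had one, and the product `COC(=O)c1ccc(-[c:9]2[cH:1][cH:8]o[cH:5]2)cc1` is a furan with the benzene ring on C9. The oxygen stays bonded to C8 and C5 on both sides of the arrow, C1 keeps its hydrogen, and the ester group, para to the link to C9, is untouched.

The structures show what has to happen. What price does the step carry?

Energies are electronic, at B3LYP-D3(BJ)/def2-SVP; the barrier is counted from the minimum at the reactant end of the path; each number in a solvent rests on single points at the gas-phase geometries and is set against the gas phase; 0.5 kcal/mol or less counts as about the same. For taking H8 and H5 off the ring as one molecule, the calculation gives a barrier of 51.3 kcal/mol in the gas phase. Acetonitrile raises the barrier by 0.3 kcal/mol in the conductor-like model and raises it by 0.3 kcal/mol in SMD: both count as about the same as in the gas phase. Toluene raises the barrier by 0.1 kcal/mol in the conductor-like model and raises it by 0.3 kcal/mol in SMD: both count as about the same as in the gas phase. In the conductor-like model the barrier comes out about the same in acetonitrile and in toluene: 0.2 kcal/mol apart. The charges are IAO charges. The named atoms are the ring carbons C9, C1, C8 and C5 and the hydrogens H8 and H5; at them H8-H5 forms, H8-C8 and C5-H5 break, C8-C1 and C9-C5 rise to double bonds, and C1-C9 drops to a single bond. The named atoms bear 0.22 e less charge, whatever its sign, at the transition state than at the reactant end of the path. Take 100 steps computed alike whose named atoms bear over 0.10 e less charge, signs aside, at the transition state: acetonitrile in the conductor-like model lowers the barrier in 31 of them, leaves it about the same in 36 and raises it in 33; this step is among the 36 with about the same barrier; in SMD acetonitrile leaves this step's barrier about the same.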